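The forecaster's first thought on seeing the two structures was a chemist's plain question: what would move? The step as drawn is `CN(C)C(=O)c1cc[c:1]([N+:9]#[C-:8])cc1>>CN(C)C(=O)c1cc[c:1]([C:8]#[N:9])cc1`. The step drawn here, read from left to right, is a rearrangement of an isocyanide to a nitrile.

Reading the drawing from left to right, ring carbon C1 is bonded to N9, and N9 is triple-bonded to the terminal carbon C8. On the right, C1 is bonded to C8, and N9 is the end atom of a cyano group. So C1-N9 breaks and C1-C8 forms, and the two atoms of the unit stay joined by a triple bond on both sides. The dimethylamide group stands para to C1 on the ring.

The forecaster pictured a concerted shift of the aryl group across the two atoms of the cyano unit. It pictured a triangle with C1 bridging C8 and N9 at once. The forecaster thought the ring could ease that bridged arrangement by donating ring density into it. It reasoned that a strong bond to nitrogen must be largely broken while the new bond to carbon would be only partly formed. The forecaster expected the para amide to raise the barrier only marginally. It judged that these effects could be weighed into one figure for the barrier.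

On the geometry, the forecaster pictured C1 roughly equidistant from C8 and N9, with both partial bonds stretched beyond normal single bonds. It expected C1-C8 to come out a little longer than C1-N9, with the larger carbon and a forming bond that should lag slightly as its grounds. The forecaster concluded that two partial bonds of comparable extension and an unchanged cyano unit should place the transition state centrally between reactant and product.

Now to the calculation, where the path has a single stage. For the energies, the level is B3LYP-D3(BJ)/def2-TZVP//B3LYP-D3(BJ)/def2-SVP in the gas phase and the energies are given in electronic energy, unless something else is named; a barrier is counted from the minimum at the reactant end of the path.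

How high is the climb? On the geometries optimised at B3LYP-D3(BJ)/def2-SVP, the saddle point's and those of the minima on both sides, the barrier in electronic energy above the minimum at the reactant end of the path in the gas phase comes to 42.2 kcal/mol at B3LYP-D3(BJ)/def2-SVP, 37.5 kcal/mol at M06-2X/6-311+G(d,p), 38.2 kcal/mol at M06-2X/def2-TZVP, 38.5 kcal/mol at ωB97X-D/6-311+G(d,p) and 39.4 kcal/mol at B3LYP-D3(BJ)/def2-TZVP. The blind forecast of 34.0 kcal/mol for the barrier in electronic energy above the minimum at the reactant end of the path at B3LYP-D3(BJ)/def2-TZVP//B3LYP-D3(BJ)/def2-SVP in the gas phase lies 5.4 kcal/mol under the calculated value.

A chemist will ask next about the surroundings. Going from the gas phase to the SMD (solvation model based on density) continuum model of acetonitrile at B3LYP-D3(BJ)/def2-SVP, in electronic energy, moves the barrier, counted from the reactant at its lowest located minimum, by 0.5 kcal/mol, which counts as about the same. Going from the gas phase to the SMD (solvation model based on density) continuum model of toluene at B3LYP-D3(BJ)/def2-SVP, in electronic energy, moves the barrier, counted from the reactant at its lowest located minimum, by 0.3 kcal/mol, which counts as about the same.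

Over the whole step, the calculation arrives at a reaction energy in electronic energy between the minima at the two ends of the path at B3LYP-D3(BJ)/def2-TZVP//B3LYP-D3(BJ)/def2-SVP in the gas phase that comes to -20.8 kcal/mol.

Now the structures along the way. The breaking bond is the place to begin, with C1-N9 measuring 1.38 Å at the reactant end of the path. The optimised saddle point has C1-N9 measuring 1.78 Å at the transition state. The forecast of 1.82 Å for C1-N9 is 0.04 Å longer than the calculated value and counts as a hit.

On the new bond, the same structure has C1-C8 measuring 1.64 Å. The forecast of 1.84 Å for C1-C8 is 0.20 Å longer than the calculated value. The guess that C1-C8 would be a little longer than C1-N9 does not hold: at the saddle point it is the shorter of the two. The path finishes with C1-C8 measuring 1.44 Å at the product end of the path.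

Lengths alone leave open how much bonding remains, so the electrons come next. Bond orders are Wiberg bond orders in the IAO basis and charges are IAO charges, at B3LYP-D3(BJ)/def2-SVP. The saddle point carries a C1-C8 bond order of 0.69 at the transition state and a C1-N9 bond order of 0.45.

A look at the atoms comes with that. The reactant has a charge of 0.09 e on C1 at the reactant end of the path, and the saddle point has a charge of 0.10 e on C1 at the transition state. For the nitrogen, the reactant has a charge of -0.10 e on N9 at the reactant end of the path, and the saddle point has a charge of -0.17 e on N9 at the transition state.

How far along the path does the saddle point stand? C1-C8 stands at 62% of its change in bond order, and C1-N9 stands at 59% of its change in bond order. On average the two forming and breaking bonds stand at 61% of their change in bond order. The blind forecast that the transition state would be central does not hold: the saddle point is late.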